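How do the chair and the boat compare when `C=CCOC(=C)SC` rearranges to `C=CCCC(=O)SC`, and where do their transition states differ?

Let us begin with the drawing, because a good deal can be read from it before any calculation. The whole change is `CS[C:9]([O:3][CH2:7][CH:5]=[CH2:2])=[CH2:6]>>CS[C:9](=[O:3])[CH2:6][CH2:2][CH:5]=[CH2:7]`. C9 carries the methylthio group and O3, and it has a double bond to the methylene end C6. O3 is bonded to the methylene carbon C7. C7 is bonded to C5, which bears one hydrogen and has a double bond to the methylene end C2. Apart from hydrogen, the methylthio group is the only substituent on this chain of atoms, and it stands on C9.

Now compare the two sides of the reaction. C6-C2 forms and O3-C7 breaks. C9-O3 rises to a double bond and C7-C5 rises to a double bond, while C6-C9 and C5-C2 each drop to a single bond. Both paths change exactly this list of bonds. At the transition state the reacting atoms C6, C9, O3, C7, C5 and C2 form a ring of six atoms, and the paths go by the shape of that ring: one is the boat, the other the chair.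

What could one say from the structures alone? The forecaster reasoned that a chair would let the ends of the ring approach in a staggered arrangement. The forecaster reasoned that a boat would force the two fragments into an eclipsed orientation and would push C9 and C5 toward each other. The forecaster judged that the methylthio group on C9 would not strongly bias either shape. The forecaster argued that the oxygen and sulfur on C9 would make bond formation at C6 early, and that this would shrink the gap a little. The forecaster expected that the chair path would have the lower barrier, and it guessed how large the gap would be.

The level is ωB97M-V/def2-TZVP//B3LYP-D3(BJ)/def2-SVP in the gas phase and the energies are given in electronic energy, unless something else is named; a barrier is counted from the reactant at its lowest located minimum. The blind forecast that the chair path would have the lower barrier holds: the barrier in electronic energy above the reactant at its lowest located minimum at ωB97M-V/def2-TZVP//B3LYP-D3(BJ)/def2-SVP in the gas phase on the chair path, 25.7 kcal/mol, is lower than that on the boat path, 29.9 kcal/mol. Turning to the size of the gap, the blind forecast of 4.0 kcal/mol for the gap by which the chair path would lie below the other, both barriers taken in electronic energy above the reactant at its lowest located minimum at ωB97M-V/def2-TZVP//B3LYP-D3(BJ)/def2-SVP in the gas phase, came out 0.2 kcal/mol too small, which counts as a hit. In the calculation, the barrier in electronic energy above the reactant at its lowest located minimum at ωB97M-V/def2-TZVP//B3LYP-D3(BJ)/def2-SVP in the gas phase of the chair path lies 4.2 kcal/mol below that of the boat path, and the chair path is favoured over the boat path, of the paths computed. A second pair of barriers completes the energies of activation. The barrier in electronic energy above the reactant at its lowest located minimum at B3LYP-D3(BJ)/def2-SVP in the gas phase on the chair path, 19.5 kcal/mol, is lower than that on the boat path, 22.9 kcal/mol. The product is one and the same structure for the two paths. The reaction energy in electronic energy between the separate, relaxed molecules of the two sides at ωB97M-V/def2-TZVP//B3LYP-D3(BJ)/def2-SVP in the gas phase on the boat path, -29.9 kcal/mol, and that on the chair path, -29.9 kcal/mol, are about the same.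

Next, let us follow each path to its saddle point, beginning with the boat. The optimised structure has lengths of 2.52 Å for C6-C2 and 1.91 Å for O3-C7 at the boat transition state. The bond orders are of Wiberg's kind, in the IAO basis, at B3LYP-D3(BJ)/def2-SVP. On that measure, the two forming and breaking bonds have made 39% of their change in bond order on average at the boat transition state, and at the boat transition state, O3-C7 is further along than C6-C2.

The chair path passes through the same six reacting atoms. Its optimised structure has lengths of 2.42 Å for C6-C2 and 1.87 Å for O3-C7 at the chair transition state. By the same count, the two forming and breaking bonds have made 38% of their change in bond order on average, and at the chair transition state, C6-C2 is less advanced than O3-C7. As to the position on the path, the transition state is early in both paths.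

Now set the two saddle points side by side and take one question at a time. How far have the two bonds come overall? The mean share of their change in bond order that the two forming and breaking bonds have made at the boat transition state, 39%, and that at the chair transition state, 38%, are about the same. And the synchronicity? The synchronicity at the boat transition state, 0.64, is smaller than that at the chair transition state, 0.74. What about the breaking bond? O3-C7 at the boat transition state, 1.91 Å, is longer than that bond at the chair transition state, 1.87 Å. That leaves the forming bond. C6-C2 at the boat transition state, 2.52 Å, is longer than that bond at the chair transition state, 2.42 Å.

Does the barrier go along with the C6-C2 distance at the transition state?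

In this pair the lower barrier in electronic energy above the reactant at its lowest located minimum at ωB97M-V/def2-TZVP//B3LYP-D3(BJ)/def2-SVP in the gas phase goes with the shorter C6-C2 distance at the transition state.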